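`CC/[CH:7]=[CH:6]/[CH:3]=[CH2:1].O=[N+]([O-])[C:9]#[C:8]C(F)(F)F>>CC[C@@H:7]1[CH:6]=[CH:3][CH2:1][C:9]([N+](=O)[O-])=[C:8]1C(F)(F)F`

`O=[N+]([O-])/[CH:7]=[CH:6]/[CH:3]=[CH2:1].O=[N+]([O-])[C:9]#[C:8]C(F)(F)F>>O=[N+]([O-])[C@@H:7]1[CH:6]=[CH:3][CH2:1][C:9]([N+](=O)[O-])=[C:8]1C(F)(F)F`

Each of the two reactions drawn here, read from left to right, is a Diels-Alder reaction with an alkyne as the dienophile.

The ethyl member and the nitro member share one dienophile, `O=[N+]([O-])[C:9]#[C:8]C(F)(F)F`: an alkyne with the triple bond C9-C8, a nitro group on C9 and a trifluoromethyl group on C8. They also share the carbon frame of the diene, the chain of C1, C3, C6 and C7, drawn with the double bonds C1-C3 and C6-C7 joined by the single bond C3-C6. C1 is an unsubstituted methylene end. In both reactions two bonds form, C1-C9 and C7-C8, and a ring closes through them. C3-C6 rises to a double bond, C1-C3 and C6-C7 each drop to a single bond, and C9-C8 drops from a triple to a double bond. No bond breaks as drawn. The one group that is changed stands on C7, an atom that itself forms a new bond: an ethyl group in the ethyl member's diene, `CC/[CH:7]=[CH:6]/[CH:3]=[CH2:1]`, and a nitro group in the nitro member's diene, `O=[N+]([O-])/[CH:7]=[CH:6]/[CH:3]=[CH2:1]`. Each product, `CC[C@@H:7]1[CH:6]=[CH:3][CH2:1][C:9]([N+](=O)[O-])=[C:8]1C(F)(F)F` for the ethyl member and `O=[N+]([O-])[C@@H:7]1[CH:6]=[CH:3][CH2:1][C:9]([N+](=O)[O-])=[C:8]1C(F)(F)F` for the nitro member, is a ring of six carbon atoms with the double bonds C3-C6 and C9-C8. In this ring, C1 is a methylene carbon between C3 and C9, and C7 bears one hydrogen and the changed group between C6 and C8. The product of the ethyl member carries one nitro group, on C9; the product of the nitro member carries two, on C7 and C9.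

The two barriers have the same kind of zero: the separated molecules; gaps of 1.0 kcal/mol or less are left uncalled; every barrier below is computed at B3LYP-D3(BJ)/def2-SVP in the gas phase; both kinds of energy rest on the geometries computed at B3LYP-D3(BJ)/def2-SVP, and the harmonic frequencies are computed there too; the zero-point-corrected energy is the electronic energy plus the zero-point energy of the harmonic vibrations.

The ethyl member comes to a barrier of 2.5 kcal/mol in electronic energy, the nitro member to one of 8.5 kcal/mol; between the two lies a gap of 6.0 kcal/mol, the ethyl member being the lower.

In the zero-point-corrected energy the calculation gives 3.7 kcal/mol for the ethyl member and 9.4 kcal/mol for the nitro member; between the two lies a gap of 5.7 kcal/mol, the ethyl member being the lower.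

The ethyl member's barrier moves by +1.2 kcal/mol from electronic energy to the zero-point-corrected energy, the nitro member's by +0.9 kcal/mol; with its sign, as the nitro member's barrier less the ethyl member's, the gap reads +6.0 kcal/mol and then +5.7 kcal/mol: a move of 0.3 kcal/mol.

With 97 pairs of 133 reactions of this class counted, a barrier's move has a median size of 1.1 kcal/mol, a gap's move one of 0.1 kcal/mol, and eight of ten gaps move by no more than 0.3 kcal/mol; where the gap is called in electronic energy, in 62 pairs, the order holds in the zero-point-corrected energy in 61, turns in none and is too close to call in 1; this pair is among those counted.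

When a further pair of the class is taken up, what the gap is in electronic energy serves as the estimate in the zero-point-corrected energy, and eight of ten stay within 0.3 kcal/mol of that; a single barrier is another matter: its median move, 1.1 kcal/mol, is at least twice the gap's, 0.1 kcal/mol; the 0.3 kcal/mol comes from the spread of the gaps' moves and says nothing of the error of the harmonic treatment.

The gap of this pair moves by 0.3 kcal/mol, which lies within the 0.3 kcal/mol that covers eight cases of ten; the order of the two holds, with the ethyl member the lower in electronic energy as in the zero-point-corrected energy.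

How often such an estimate holds was counted on some computed cases of the class; for further cases it may hold less often.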